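The bonds that have to be made and broken are all labelled in the reaction as drawn: `C[c:7]1[n:4][n:2](C2OCCO2)[c:3](=O)[o:9]1>>C[C:7]#[N+:4][N-:2]C1OCCO1.O=[C:3]=[O:9]`. The step drawn here, read from left to right, is a loss of carbon dioxide from a 1,3,4-oxadiazol-2(3H)-one to a nitrile imine.

C7-O9 and N2-C3 are the two bonds that break, and both lie in the same ring. No bond forms between atoms that were apart in the reactant. The reactant holds two five-membered rings joined by one single bond. The heterocycle runs C7, N4, N2, C3, O9 and back to C7, with two nitrogens side by side and one ring oxygen. Its carbonyl oxygen stands on C3, which is bonded to N2 and O9. A methyl group stands on C7, which also carries N4 and O9. N4 bears nothing beyond its two ring neighbours. N2 bears the second ring, a dioxolane of three carbons and two oxygens, attached through the carbon that lies between those two oxygens. That carbon carries one hydrogen. Neither the dioxolane nor the methyl group has a bond that changes in this step. With C7-O9 and N2-C3 gone, the heterocycle is open and one molecule has become two. C3 departs with O9 and its carbonyl oxygen as carbon dioxide, and C3-O9 rises to a double bond. In the other product C7-N4 rises to a triple bond, N4 bears a formal positive charge, and N2, now with two neighbours, bears a formal negative charge.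

Counted from the reactant at its lowest located minimum: electronic energies, gas phase, geometries from B3LYP-D3(BJ)/def2-SVP throughout. The barrier of this step: 57.6 kcal/mol at M06-2X/def2-TZVP; 59.0 kcal/mol at ωB97M-V/def2-TZVP; the move, +1.4 kcal/mol. Of its class 82 steps are computed alike: for them that move has a median of +0.8 kcal/mol, and eight of ten lie between +0.5 kcal/mol and +1.4 kcal/mol: this step lies at the upper edge of that span. For a next step of this class computed alike: add the class's median to the barrier at M06-2X/def2-TZVP and allow for 0.6 kcal/mol: in eight of ten or more of these steps the sum lay that near the barrier at ωB97M-V/def2-TZVP. This step's own sum, 58.4 kcal/mol, misses its barrier at ωB97M-V/def2-TZVP by 0.6 kcal/mol: within the allowance; without the median added the miss is 1.4 kcal/mol; this step is one of the 82 steps counted.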